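`CC[C:2](=O)[O:4]/[C:6](C)=[CH:1]\[C:8](C)=[N:9]\C`

A propanoyl group sits on O4 and a methyl group on N9 in the reaction `CC[C:2](=O)[O:4]/[C:6](C)=[CH:1]\[C:8](C)=[N:9]\C>>CC[C:2](=O)[N:9](C)/[C:8](C)=[CH:1]\[C:6](C)=[O:4]`. C2 is the carbonyl carbon of the propanoyl group, and on the left it is bonded to O4, which makes up the single-bonded oxygen of an ester group. C6 carries O4 and a methyl group, C8 carries N9 and a second methyl group, and C1, which bears a hydrogen, stands between C6 and C8. O4, C6, C1, C8 and N9 thus form a chain of five atoms, with a double bond at C1-C6 and another at N9-C8 as drawn. O4 and C8 are drawn on the same side of C1-C6, and N9 is an imine nitrogen with its methyl group as the one other substituent.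

On the right, the propanoyl group stands on N9, which keeps its methyl group and now belongs to an amide group. O4 has become the oxygen of a ketone carbonyl at C6, which still carries its methyl group. Neither side carries a formal charge, and the two structures are isomers. Comparing them atom by atom, the step transfers the propanoyl group from one end of the chain to the other: N9-C2 forms and O4-C2 breaks. The double bonds of the chain change places in the same step. C8-C1 rises to a double bond, and so does C6-O4, while N9-C8 and C1-C6 each drop to a single bond. How high is the barrier of this transfer?

No structure was relaxed in a solvent: each number there rests on single points at the gas-phase geometries and is set against the gas phase; energies are electronic, at B3LYP-D3(BJ)/def2-SVP, the barrier counted from the minimum at the reactant end of the path; 0.5 kcal/mol or less counts as about the same. The calculation finds a barrier of 2.5 kcal/mol in the gas phase for the step. With the conductor-like model, acetonitrile lowers the barrier by 1.7 kcal/mol; toluene lowers it by 0.9 kcal/mol. With SMD, acetonitrile lowers the barrier by 1.3 kcal/mol; toluene lowers it by 0.6 kcal/mol. Which of the two continuum models is used, the conductor-like one or SMD, moves the barrier by no more than 0.5 kcal/mol for either solvent. The charges are IAO charges. The labelled atoms are, as drawn, the carbonyl carbon C2, the oxygen O4, the nitrogen N9 and the chain carbons C1, C6 and C8, and at them N9-C2 forms, O4-C2 breaks, C8-C1 and C6-O4 rise to double bonds, and N9-C8 and C1-C6 drop to single bonds. At the transition state the labelled atoms bear about as much charge, signs aside, as at the reactant end of the path. Take 100 steps computed alike whose labelled atoms bear about as much charge, signs aside, at the transition state: acetonitrile in the conductor-like model lowers the barrier in 55 of them, leaves it about the same in 33 and raises it in 12; this step is among the 55 with the lower barrier; in SMD acetonitrile lowers this step's barrier.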